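Which bonds have to be made and broken in `CCO[C:7](=[O:8])[CH2:3][Si:4](C)(C)C>>CCO[C:7]([O:8][Si:4](C)(C)C)=[CH2:3]`?

As drawn, from left to right, this step is a 1,3-shift of a silyl group from carbon to oxygen.

Start with the left-hand structure, the reactant. What is it? An ethyl ester: C7 is the carbonyl carbon, doubly bonded to O8 and singly bonded to the oxygen of the ethoxy group. C7 is also bonded to C3, a methylene carbon with two hydrogens. C3 carries Si4, and Si4 bears three methyl groups, which gives this silicon four carbon neighbours, C3 among them. O8 has C7 as its one neighbour. Neither structure carries a formal charge, and each side of the arrow is a single molecule.

What has to be made? One bond: Si4-O8 forms. What has to be broken? One bond: Si4-C3 breaks. Two further bonds stay in place and change their order: C3-C7 rises to a double bond, and C7-O8 drops to a single bond.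

Which groups at the reacting atoms take no part in these changes? The ethoxy group stays on C7 through its oxygen, the three methyl groups stay on Si4, and the two hydrogens stay on C3.

What is new in the right-hand structure? A carbon-carbon double bond joins C3 and C7, which makes C3 a methylene end. C7 now bears two oxygens by single bonds, the ethoxy oxygen and O8, and O8 now bears Si4 with its three methyl groups.

B3LYP-D3(BJ)/def2-SVP, gas phase, for energies, geometries and harmonic frequencies alike; in this class one molecule passes through the saddle point, and both barriers count from the reactant at its lowest located minimum. Zero-point energy is what a molecule's vibrations keep at absolute zero; a barrier takes in its change from starting point to saddle point. 40.0 kcal/mol in electronic energy, 38.9 kcal/mol with zero-point energy: a correction of -1.1 kcal/mol. In the 135 reactions counted for this class the median correction is -1.0 kcal/mol, four in five from -1.2 kcal/mol to -0.8 kcal/mol. A margin of 0.2 kcal/mol around the electronic barrier less 1.0 kcal/mol took in at least four in five of these reactions: keep it for a further reaction. For this reaction the median correction gives 39.0 kcal/mol, the computed barrier 38.9 kcal/mol: a gap of 0.1 kcal/mol, inside the margin.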